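The drawing `COC(=O)[N:8]=[S@:7](C)[CH2:2][CH:9]=[CH2:1]>>COC(=O)[N:8]([CH2:1][CH:9]=[CH2:2])[S:7]C` places a methyl group on S7 and a methoxycarbonyl group on N8, on both sides of the step. As drawn, from left to right, this step is a [2,3] rearrangement of an allyl sulfilimine to an N-allyl sulfenamide. The reactant is an open-chain molecule in which S7 is drawn double-bonded to N8 and has a defined configuration. Its allyl chain is attached to S7 through the methylene carbon C2, then runs through the methine carbon C9 to the terminal methylene carbon C1, with the carbon-carbon double bond drawn between C9 and C1. The atoms N8, S7, C2, C9 and C1 make a chain of five, with N8 and C1 at its ends. On the product side a new bond, C1-N8, joins these two ends, and C2-S7 breaks. C1-C9 drops to a single bond, and C9-C2 rises to a double bond. The product is also an open-chain molecule, with its allyl chain attached to N8 through C1 and with C2 as the terminal methylene carbon. The link between sulfur and nitrogen is drawn single in the product. S7 has three neighbours in the reactant and two in the product; N8 has two in the reactant and three in the product. The product has no stereocentre as drawn, and neither side carries a formal charge. A reaction energy here is the product side's energy less the reactant side's, taken between the reactant and the product, each at its lowest located minimum; throughout this class one molecule becomes another; energies, geometries and harmonic frequencies alike come from B3LYP-D3(BJ)/def2-SVP, gas phase. The electronic reaction energy of this step, -29.7 kcal/mol, becomes -28.8 kcal/mol with zero-point energy: the correction amounts to +0.9 kcal/mol. Zero-point energy is what vibrations hold even at absolute zero, and the correction is its change from the reactant side to the product side; the number of molecules stays the same, so no free motion is traded for vibration: the correction comes from vibrations that have grown stiffer or softer. Across all classes, over 17,607 computed steps in which one molecule becomes another (none larger than 26 non-hydrogen atoms), the correction has a median of 0.0 kcal/mol, and four in five lie between -0.9 kcal/mol and +1.9 kcal/mol; where no class is known, the rule by the count of molecules adds nothing to the electronic reaction energy; keep a margin of 1.9 kcal/mol. In this class by itself 70 steps are counted: a median correction of +1.1 kcal/mol, with four in five from +0.6 kcal/mol to +1.3 kcal/mol; the step told here stands inside that range. Knowing the class sharpens the estimate: add 1.1 kcal/mol to the electronic reaction energy of a further step to reach the one with zero-point energy, margin 0.5 kcal/mol, and at least four in five of the counted corrections lie that near the median; both margins are on the correction between the two kinds of energy, neither on the level's own error. Worked on this step, the rule by the count of molecules keeps -29.7 kcal/mol; the calculation has -28.8 kcal/mol; the two lie 0.9 kcal/mol apart, inside the count's margin of 1.9 kcal/mol. The class's rule yields -29.7 kcal/mol plus 1.1 kcal/mol, that is -28.6 kcal/mol, and leaves 0.2 kcal/mol to the computed -28.8 kcal/mol: inside the class's margin of 0.5 kcal/mol; on this step the class's rule is the closer of the two. The def2-SVP basis is too small for the bonds of oxidised sulfur. On the same geometries the more reliable ωB97M-V/def2-TZVP gives this step an electronic reaction energy of -20.7 kcal/mol.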